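`C/[N:4]=[C:9](\C)[O:5][c:8]1ccccc1C=O>>C[N:4]([C:9](C)=[O:5])[c:8]1ccccc1C=O`

`CCC(=O)c1cccc[c:8]1[O:5]/[C:9](C)=[N:4]/C>>CCC(=O)c1cccc[c:8]1[N:4](C)[C:9](C)=[O:5]`

As drawn, from left to right, either reaction is a Chapman rearrangement.

The formyl member and the propanoyl member differ in one group: the carbonyl substituent on the benzene ring is formyl in the first and propanoyl in the second, so that carbonyl carbon bears either a hydrogen or an ethyl group. Everything else in the two drawings is identical.

Note to self on the reactants: each is an aryl imidate. Ring carbon C8 carries O5, O5 is bonded to C9, and C9 bears a methyl group and is double-bonded to N4, which has a methyl group of its own.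

The bond changes are the same in both reactions. C8-N4 forms and C8-O5 breaks, so C8 trades its oxygen for a nitrogen. Within the chain, C9-N4 drops to a single bond and O5-C9 rises to a double bond.

The changed group sits on the ring carbon next to C8. It is therefore a neighbour of a reacting atom, and none of its own bonds changes as drawn.

Both products are tertiary amides. N4 carries its methyl group, the ring at C8, and an acetyl group made up of C9, O5 and the methyl group on C9. Each product keeps its formyl or propanoyl group on the ring carbon next to C8.

A gap is called only where it is larger than 1.0 kcal/mol; both levels are asked on one set of geometries, optimised at B3LYP-D3(BJ)/def2-SVP; the numbers compared are electronic energies in the gas phase; both members' barriers are counted from the reactant at its lowest located minimum. For the formyl member the barrier at B3LYP-D3(BJ)/def2-SVP is 31.9 kcal/mol, for the propanoyl member it is 33.7 kcal/mol: the two lie 1.8 kcal/mol apart, and the formyl member has the lower barrier. At B3LYP-D3(BJ)/def2-TZVP one finds a barrier of 32.7 kcal/mol for the formyl member and of 34.5 kcal/mol for the propanoyl member; between the two lies a gap of 1.8 kcal/mol, the formyl member being the lower. The formyl member's barrier moves by +0.8 kcal/mol from B3LYP-D3(BJ)/def2-SVP to B3LYP-D3(BJ)/def2-TZVP, the propanoyl member's by +0.8 kcal/mol; the gap, the propanoyl member's barrier less the formyl member's, stays at +1.8 kcal/mol: no move, to the tenth. Among 178 counted pairs that 132 reactions of the class form, barriers move by 0.6 kcal/mol in the median, gaps by 0.3 kcal/mol, each taken without its sign; in eight of ten pairs the gap moves by 0.7 kcal/mol at most; counted over the 99 pairs whose gap is called at B3LYP-D3(BJ)/def2-SVP: the same order at B3LYP-D3(BJ)/def2-TZVP in 83, the other order in none, too close to call in 16; this pair is among those counted. Should a further pair of this class come up, the gap at B3LYP-D3(BJ)/def2-TZVP is estimated as the gap at B3LYP-D3(BJ)/def2-SVP, plus or minus 0.7 kcal/mol in eight cases of ten; a barrier by itself moves by 0.6 kcal/mol in the median, at least twice as far as a gap (0.3 kcal/mol); the 0.7 kcal/mol comes from the spread of the gaps' moves and holds nothing of the error of either level. The gap of this pair moves by 0.0 kcal/mol, which lies within the 0.7 kcal/mol of eight in ten; the formyl member has the lower barrier at B3LYP-D3(BJ)/def2-SVP and at B3LYP-D3(BJ)/def2-TZVP alike: the order holds.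

How often such an estimate holds was counted on some computed cases of the class; for further cases it may hold less often.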